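How much does the barrier of this step depend on the kind of calculation, and what can I carry over to a next step of the same sort? Start with the drawing, `C[C:2]1=[CH:3][CH2:9][CH:8]=[C:5](Br)[CH2:11]1>>C[c:2]1[cH:3][cH:9][cH:8][c:5](Br)[cH:11]1.[H][H]`, where a methyl group sits on C2 and a bromine atom on C5, and these two carbons flank C11. As drawn, from left to right, this step is a loss of dihydrogen from a cyclohexa-1,4-diene to an arene. The reactant `C[C:2]1=[CH:3][CH2:9][CH:8]=[C:5](Br)[CH2:11]1` is a six-membered ring with two methylene carbons, C9 and C11, and these are the ring's reacting atoms. C9 stands between C3 and C8, each bearing one hydrogen. C3-C2 and C5-C8 are the ring's double bonds. Two bonds break, H9-C9 and C11-H11, and H9-H11 forms, giving `[H][H]`. New in `C[c:2]1[cH:3][cH:9][cH:8][c:5](Br)[cH:11]1` is the benzene ring, where C9 and C11 each bear one hydrogen. On geometries from B3LYP-D3(BJ)/def2-SVP throughout: electronic energies in the gas phase, with barriers from the reactant at its lowest located minimum. From B3LYP-D3(BJ)/def2-SVP to B3LYP-D3(BJ)/def2-TZVP this step's barrier goes from 48.9 kcal/mol to 49.4 kcal/mol: by +0.5 kcal/mol. In its class, 100 steps computed alike, the same change comes to +0.4 kcal/mol in the median and to between +0.2 kcal/mol and +0.6 kcal/mol in eight of ten: this step lies inside that span. What carries over to a next step computed alike is the barrier at B3LYP-D3(BJ)/def2-SVP plus the class's median, with an allowance of 0.2 kcal/mol, as an estimate of the barrier at B3LYP-D3(BJ)/def2-TZVP: in the class itself that held for eight of ten or more of the steps. With nothing added this step's barriers at B3LYP-D3(BJ)/def2-SVP and at B3LYP-D3(BJ)/def2-TZVP lie 0.5 kcal/mol apart; once the median is added the distance is 0.1 kcal/mol (the sum: 49.3 kcal/mol): within the allowance. This step does not belong to the 100 steps counted.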